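Picture what the forecaster had on the desk: the drawn reactant `C=[C:5](/[C:6](O)=[CH:3]\[OH:1])[CH:8](C)C`, the two products `C[CH2:8]C` and `C=[C:5]=[C:6](O)[CH:3]=[O:1]`, and the list of bonds that change. What was missing? Every number: no distance, no bond order, no energy.

Read the drawing yourself. H1 sits on O1, O1 on C3, C3 is double-bonded to C6, C6 is bonded to C5, and C5 carries the isopropyl carbon C8. In the products C8-H1 forms, O1-H1 breaks and C8-C5 breaks. Count the reacting atoms: H1, O1, C3, C6, C5, C8. That makes a ring of six atoms at the saddle point. In the drawn products C3-O1 rises to a double bond, C6-C3 drops to a single bond, and C6-C5 rises to a double bond.

How did the forecaster argue from there? The forecaster reasoned that the enol hydrogen is polar and easy to move. It reasoned that electron push from the two hydroxyl oxygens would help the carbonyl group develop, and that this should bring the barrier under that of a plain hydrocarbon case. Against that, the forecaster judged the carbon-carbon bond to the isopropyl carbon to be strong. It thought that the cumulated double bonds of the product would be costly and would gain little from conjugation with the aldehyde. The forecaster concluded that the reaction should consume energy. From that it expected a transition state that looks like the products. The carbon-carbon bond should then be long at the saddle point, and the hydrogen should be pulling away from oxygen. The six-membered arrangement was expected to keep the barrier below that of a simple alkene, while the cleavage and the cumulated product were expected to keep it high.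

Now the saddle point as calculated. Where do the three atoms pairs stand? The geometry shows C8-H1 at 1.42 Å and O1-H1 at 1.24 Å and C8-C5 at 2.37 Å at the transition state. Before you read any bond order, note the convention: charges are IAO charges and bond orders are Wiberg bond orders in the IAO basis, at B3LYP-D3(BJ)/def2-SVP on the data set's geometries. The calculation gives a bond order of 0.39 for C8-H1 at the transition state, a bond order of 0.42 for O1-H1 and a bond order of 0.33 for C8-C5. The three bonds of the carbon-oxygen backbone come out with a bond order of 1.37 for C3-O1, a bond order of 1.38 for C6-C3 and a bond order of 1.34 for C6-C5. How far has each forming or breaking bond come? On the carbon-carbon bond: C8-C5 has made 67% of its change in bond order. On the two bonds to hydrogen: C8-H1 has made 41% of its change in bond order, and O1-H1 has made 50% of its change in bond order. Set side by side, at the transition state, C8-H1 is less advanced than C8-C5, and at the transition state, O1-H1 is less advanced than C8-C5. Over the three, on average the three forming and breaking bonds stand at 53% of their change in bond order at the transition state, and the calculation gives a synchronicity of 0.87 at the transition state. The charges in the ring include 0.26 e on H1 at the transition state, -0.43 e on O1 and -0.21 e on C8.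

Next you need energies, and a convention for them: energies are given in electronic energy at B3LYP-D3/TZVP in the gas phase, unless something else is named, and a barrier is counted from the reactant as the data set optimised it on its own. The energies are the RGD1 data set's own, at B3LYP-D3/TZVP; the set assigned the saddle point to this reaction with a trained classifier and reports no path followed from it at a DFT level; bond orders and charges are ours, at B3LYP-D3(BJ)/def2-SVP on the data set's geometries. How high is the climb? The calculation gives a barrier of 74.2 kcal/mol in electronic energy at B3LYP-D3/TZVP in the gas phase (above the reactant as the data set optimised it on its own). For the two sides it gives a reaction energy in electronic energy at B3LYP-D3/TZVP in the gas phase (between the molecules of the two sides, each as the data set optimised it on its own) that comes to 13.3 kcal/mol. For the way back it gives a reverse barrier in electronic energy at B3LYP-D3/TZVP in the gas phase (above the separate products, each as the data set optimised it on its own) that comes to 60.9 kcal/mol.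

Now go through the items one at a time. On the barrier: the blind forecast of 44.0 kcal/mol for the barrier in electronic energy at B3LYP-D3/TZVP in the gas phase (above the reactant as the data set optimised it on its own) lies 30.2 kcal/mol under the calculated value. On the bond from oxygen to hydrogen: the blind forecast of 1.30 Å for O1-H1 at the transition state is 0.06 Å longer than the calculated value and counts as a hit. On the carbon-carbon bond: the forecast of 2.15 Å for C8-C5 is 0.22 Å shorter than the calculated value. On the position of the saddle point: the blind forecast that the transition state would be late does not hold: this is a central transition state.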